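What is there to go on before any number? The drawings, and nothing more. Start with them. The nitro member is drawn as `O=[N+]([O-])/[CH:4]=[CH:8]/[CH:2]=[CH2:3].C/[CH:5]=[CH:6]/C=O>>C[C@H:5]1[C@H:4]([N+](=O)[O-])[CH:8]=[CH:2][CH2:3][C@@H:6]1C=O`. The diene `O=[N+]([O-])/[CH:4]=[CH:8]/[CH:2]=[CH2:3]` carries the nitro group on C4, and its chain of four carbons runs through C8 and C2 to C3, a methylene carbon. The dienophile `C/[CH:5]=[CH:6]/C=O` has a methyl group on C5 and a formyl group on C6.

What must happen to these atoms? C3-C6 forms and C4-C5 forms, and the reacting atoms make a ring of six atoms at the transition state. C3-C2 drops to a single bond, C8-C4 drops to a single bond, C6-C5 drops to a single bond, and C2-C8 rises to a double bond.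

What changes from member to member? The dienophile stays the same, and the diene differs at one place: the group on C4, directly on a reacting carbon. The other dienes are `[CH2:3]=[CH:2]/[CH:8]=[CH:4]/C(F)(F)F`, with the trifluoromethyl group, `[CH2:3]=[CH:2]/[CH:8]=[CH:4]/Br`, with bromine, and `[CH2:3]=[CH:2]/[CH:8]=[CH:4]/SC`, with the methylthio group. As drawn, the bromo member puts one atom on C4 and the other three members put a group of several atoms there. C4 is bonded to nitrogen in the nitro member, to carbon in the trifluoromethyl member and to sulfur in the methylthio member. The nitro group alone bears formal charges.

How high is the barrier in each case? A number needs its terms, and here they are: unless something else is named, barriers are counted from the separated molecules and given in electronic energy, in the gas phase, at ωB97M-V/def2-TZVP//B3LYP-D3(BJ)/def2-SVP. Each member's transition state is the endo one; the exo paths are not compared here. The calculation lines the members up in rising order of the barrier in electronic energy above the separated molecules at ωB97M-V/def2-TZVP//B3LYP-D3(BJ)/def2-SVP in the gas phase: the methylthio member, 18.6 kcal/mol, and the nitro member, 18.6 kcal/mol, and the bromo member, 19.4 kcal/mol, about the same; the trifluoromethyl member, 20.8 kcal/mol. Across the four stands a range of 2.2 kcal/mol between the lowest and the highest value of the barrier in electronic energy above the separated molecules at ωB97M-V/def2-TZVP//B3LYP-D3(BJ)/def2-SVP in the gas phase in the series.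

What else differs between these members? One quantity at a time, and the energy of the whole reaction comes next. For the ring as against its starting molecules, one entry is a reaction energy of -42.5 kcal/mol in electronic energy between the separate, relaxed molecules of the two sides at ωB97M-V/def2-TZVP//B3LYP-D3(BJ)/def2-SVP in the gas phase for the nitro member. Beside it stands a reaction energy of -41.8 kcal/mol in electronic energy between the separate, relaxed molecules of the two sides at ωB97M-V/def2-TZVP//B3LYP-D3(BJ)/def2-SVP in the gas phase for the trifluoromethyl member. Then comes a reaction energy of -44.0 kcal/mol in electronic energy between the separate, relaxed molecules of the two sides at ωB97M-V/def2-TZVP//B3LYP-D3(BJ)/def2-SVP in the gas phase for the bromo member. The set closes with a reaction energy of -40.8 kcal/mol in electronic energy between the separate, relaxed molecules of the two sides at ωB97M-V/def2-TZVP//B3LYP-D3(BJ)/def2-SVP in the gas phase for the methylthio member.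

A barrier is one number for each member. What does the structure at its top look like? Take the bond that closes at C3. The optimised structures stand in rising order of the length of C3-C6 at the transition state: the methylthio member, 2.28 Å; the nitro member, 2.32 Å; the bromo member, 2.36 Å, and the trifluoromethyl member, 2.36 Å, about the same. And the bond at C4, the carbon that bears the group? The distances there are a C4-C5 distance of 2.18 Å at the transition state of the nitro member and a C4-C5 distance of 2.17 Å at the transition state of the trifluoromethyl member. Next to them stand a C4-C5 distance of 2.15 Å at the transition state of the bromo member and a C4-C5 distance of 2.16 Å at the transition state of the methylthio member.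

Lengths alone leave a question open: how far has the bonding itself moved at that point? The scale has to be named, and by bond order is meant the Wiberg bond order in the IAO basis, at B3LYP-D3(BJ)/def2-SVP. On the position of the saddle point, the transition state is early in all four members. In the calculation, the two forming bonds have made 36% of their change in bond order on average at the transition state of the nitro member, and the two forming bonds have made 36% of their change in bond order on average at the transition state of the trifluoromethyl member. Likewise, the two forming bonds have made 36% of their change in bond order on average at the transition state of the bromo member, and the two forming bonds have made 38% of their change in bond order on average at the transition state of the methylthio member.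

One thing remains to be asked: how evenly do the two new bonds share that change? The computed structures carry a synchronicity of 0.90 at the transition state of the nitro member and a synchronicity of 0.81 at the transition state of the trifluoromethyl member. The remaining two carry a synchronicity of 0.82 at the transition state of the bromo member and a synchronicity of 0.86 at the transition state of the methylthio member.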